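`CC/[N:1]=[C:6](\COC(C)=O)[N:2](C)[C:7](C)=O>>CC[N:1](/[C:6](COC(C)=O)=[N:2]/C)[C:7](C)=O`

`CC/[N:1]=[CH:6]/[N:2](C)[C:7](C)=O>>CC[N:1](/[CH:6]=[N:2]/C)[C:7](C)=O`

As drawn, from left to right, either reaction is a 1,3-shift of an acyl group between the two nitrogens of an amidine.

The acetoxymethyl member and the hydrogen member share one framework and one bond reorganisation. In each, the reactant is an acylated amidine with C6 as its central carbon. C6 carries a double bond to N1, which bears an ethyl group, and a single bond to N2, which bears a methyl group and an acetyl group whose carbonyl carbon is C7. In both members, the new bond C7-N1 forms and C7-N2 breaks. In the same step, C6-N1 drops to a single bond and N2-C6 rises to a double bond. The one group that is changed stands on C6. The acetoxymethyl member has there a methylene carbon joined through oxygen to a second acetyl group, and the hydrogen member has a hydrogen atom. C6 gains and loses no neighbouring atom, but both of its bonds to nitrogen change in order, and it is directly bonded to N1 and N2, the two atoms between which C7 is exchanged. The ester within the acetoxymethyl group stays intact from reactant to product. Each product is an amidine in which N1 carries the ethyl and acetyl groups and N2 carries the methyl group alone.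

The kind of energy and the medium stay the same throughout: electronic energy, in the gas phase; no lower barrier is named where the two lie within 1.0 kcal/mol; no structure is optimised anew for either level: the geometries are those of B3LYP-D3(BJ)/def2-SVP; a barrier means, for both members, the height above the reactant at its lowest located minimum.

For the acetoxymethyl member the barrier at M06-2X/def2-TZVP is 36.2 kcal/mol, for the hydrogen member it is 43.4 kcal/mol; between the two lies a gap of 7.2 kcal/mol, the acetoxymethyl member being the lower.

At ωB97M-V/def2-TZVP the calculation gives 34.2 kcal/mol for the acetoxymethyl member and 41.6 kcal/mol for the hydrogen member; the acetoxymethyl member's is the lower by 7.4 kcal/mol.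

Set against M06-2X/def2-TZVP, ωB97M-V/def2-TZVP moves the acetoxymethyl member's barrier by -2.0 kcal/mol and the hydrogen member's by -1.8 kcal/mol; the hydrogen member's barrier less the acetoxymethyl member's makes a gap of +7.2 kcal/mol before the change and of +7.4 kcal/mol after, a move of 0.2 kcal/mol.

With 71 pairs of 64 reactions of this class counted, the median size of a barrier's move is 1.8 kcal/mol, that of a gap's move 0.2 kcal/mol; 0.6 kcal/mol or less is the move of eight gaps in ten; where the gap is called at M06-2X/def2-TZVP, in 47 pairs, the order holds at ωB97M-V/def2-TZVP in 45, turns in none and is too close to call in 2; the count takes in this pair too.

For a further pair of this class, take the gap at M06-2X/def2-TZVP as the estimate of the gap at ωB97M-V/def2-TZVP, usually to within 0.6 kcal/mol; the barriers themselves move at least twice as far: 1.8 kcal/mol in the median against 0.2 kcal/mol; these numbers leave aside how near either level comes to the truth.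

Worked on this pair: a move of 0.2 kcal/mol, within the allowance of 0.6 kcal/mol; the pair's order holds: the acetoxymethyl member has the lower barrier at M06-2X/def2-TZVP and at ωB97M-V/def2-TZVP.

How often such an estimate holds was counted on some computed cases of the class; for further cases it may hold less often.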